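`O=C[c:8]1[cH:3][cH:2]o[cH:9]1.FC(F)C[CH:5]=[O:4]`

What does "the barrier" mean for this step, and from which point is it counted?

Look first at what sits on the reacting atoms. The five-membered ring carries a formyl group on C8, right next to C9, while C2 lies beside the ring oxygen, with C3 between it and C8. The partner's carbonyl carbon C5 holds O4 and a difluoroethyl chain. As drawn, the step is `O=C[c:8]1[cH:3][cH:2]o[cH:9]1.FC(F)C[CH:5]=[O:4]>>O=C[C:8]1=[CH:3][C@H:2]2O[C@@H:9]1[O:4][C@H:5]2CC(F)F`. Two bonds form, C2-C5 and C9-O4. C5-O4 drops to a single bond, C3-C8 rises to a double bond, and C2-C3 and C8-C9 drop to single bonds. At the endo transition state the reacting atoms make a ring of six atoms. The step drawn here, read from left to right, is a hetero-Diels-Alder reaction of a diene with a heterodienophile.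

The forecaster reasoned that the furan ring would have to give up its special stabilization. It reasoned that the formyl group would make the diene a poorer nucleophile. The forecaster judged that the strong carbonyl pi bond would make the aldehyde a weak dienophile. It thought the difluoroethyl group would help by making C5 more electrophilic. The forecaster reasoned that the two new sigma bonds would have to pay for the lost ring stabilization, the lost carbonyl pi bond and the bicyclic framework. It expected the step to end downhill.

Now for the height itself. Here is the convention for what comes next: unless something else is named, barriers are counted from the separated molecules and given in electronic energy, in the gas phase, at ωB97M-V/def2-TZVP//B3LYP-D3(BJ)/def2-SVP. Counted that way, the calculation arrives at a 25.1 kcal/mol barrier in electronic energy above the separated molecules at ωB97M-V/def2-TZVP//B3LYP-D3(BJ)/def2-SVP in the gas phase. The blind forecast of 31.0 kcal/mol for the barrier in electronic energy above the separated molecules at ωB97M-V/def2-TZVP//B3LYP-D3(BJ)/def2-SVP in the gas phase proved 5.9 kcal/mol too high.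

Now ask where the count begins. The two partners also form a complex, and from that minimum the climb comes out as a 28.8 kcal/mol barrier in electronic energy above the complex of the two partners at ωB97M-V/def2-TZVP//B3LYP-D3(BJ)/def2-SVP in the gas phase. The distance between the two starting points can be read on the geometries' own footing. Counted from the complex of the two partners the barrier in electronic energy at B3LYP-D3(BJ)/def2-SVP in the gas phase is 6.4 kcal/mol higher than counted from the separated molecules. The depth of the complex is no sharp number here: in a double-zeta basis close partners borrow each other's basis functions, and that lowers both the complex and the transition state by a few kcal/mol against the separated molecules.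

Next, keep the structures and change the method. Level after level on the same structures (the saddle point and the minima on both sides, from B3LYP-D3(BJ)/def2-SVP), the barrier in electronic energy above the separated molecules in the gas phase reads 22.3 kcal/mol at B3LYP-D3(BJ)/def2-SVP, 27.3 kcal/mol at B3LYP-D3(BJ)/def2-TZVP, 26.2 kcal/mol at M06-2X/def2-TZVP and 25.1 kcal/mol at ωB97M-V/def2-TZVP. In electronic energy in the gas phase, the change from B3LYP-D3(BJ)/def2-SVP to B3LYP-D3(BJ)/def2-TZVP//B3LYP-D3(BJ)/def2-SVP raises the barrier, counted from the separated molecules, by 5.0 kcal/mol. Likewise, in electronic energy in the gas phase, the change from B3LYP-D3(BJ)/def2-SVP to M06-2X/def2-TZVP//B3LYP-D3(BJ)/def2-SVP raises the barrier, counted from the separated molecules, by 3.9 kcal/mol.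

Where does the step lead? The path has a reaction energy that comes to 12.1 kcal/mol in electronic energy between the minima at the two ends of the path at B3LYP-D3(BJ)/def2-SVP in the gas phase. It also has a reaction energy that comes to 6.4 kcal/mol in electronic energy between the minima at the two ends of the path at ωB97M-V/def2-TZVP//B3LYP-D3(BJ)/def2-SVP in the gas phase. The separated molecules have a reaction energy that comes to 2.1 kcal/mol in electronic energy between the separate, relaxed molecules of the two sides at ωB97M-V/def2-TZVP//B3LYP-D3(BJ)/def2-SVP in the gas phase. The blind forecast of -7.0 kcal/mol for the reaction energy in electronic energy between the separate, relaxed molecules of the two sides at ωB97M-V/def2-TZVP//B3LYP-D3(BJ)/def2-SVP in the gas phase proved 9.1 kcal/mol too low.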